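Of the bonds to be made and broken in `CC/[N:3]=[CH:8]/[C:6](C(=O)OC)=[N+:7]=[N-:4]>>CC[n:3]1[cH:8][c:6](C(=O)OC)[n:7][n:4]1`, N3-N4 is the new bond; no bond is lost outright, and the remaining changes lie in N3-C8, C8-C6, C6-N7 and N7-N4, whose atoms stay joined on both sides of the arrow. The step drawn here, read from left to right, is a ring closure of an alpha-diazoimine to a 1,2,3-triazole.

The reactant is an open chain in which the reacting atoms run N3, C8, C6, N7, N4, in that order. At one end stands the imine: N3 is doubly bonded to C8 and carries an ethyl group, and C8 carries a single hydrogen. C8 is singly bonded to C6, the diazo carbon. C6 carries the methyl ester group, attached through its carbonyl carbon, and is doubly bonded to N7. N7 bears a formal positive charge and the terminal atom N4 a formal negative charge, and N7-N4 is drawn as a double bond. N3 and N4, the two atoms of the new bond, stand at opposite ends of this chain and lie in the same molecule, so the closure is intramolecular: one reactant gives one product.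

The product holds a five-membered ring. Around that ring the atoms run N3, C8, C6, N7, N4 and back to N3, and the formal charges of the diazo group are gone. In a drawing of the ring with localised double bonds, N3-C8 and C6-N7 drop to single bonds and C8-C6 rises to a double bond, while N7-N4 remains drawn double. N3 ends with three bonded neighbours, the ethyl carbon, C8 and N4, and N4 with two, N3 and N7.

The groups at the reacting atoms keep their places from one side of the arrow to the other. The ethyl group sits on N3, one atom of the new bond, while N4, the other atom, bears no group. The hydrogen stays on C8, next to N3. The methyl ester group stays on C6, which stands between C8 and N7. N7 bears no group on either side.

Counted from the minimum at the reactant end of the path, the energies are electronic, at B3LYP-D3(BJ)/def2-SVP in the gas phase; how far a bond has come is measured by the share made of its change in Wiberg bond order from end to end of the path. 7.2 kcal/mol up to the saddle point, -18.1 kcal/mol from end to end of the path. At the saddle point N3-N4 measures 2.27 Å (bond order 0.31). At the saddle point the forming bond has come 22% of its way; its class, 54 steps computed alike, has a median of 20%, with eight of ten from 16% to 23%: this step lies at the upper edge of that span. Cut in two at their median reaction energy, -22.4 kcal/mol, these steps part so: the more downhill half has its saddle points at a median of 19%, the other half at 21%: in this class the bonds have come less far at the saddle points of the more downhill steps; this step is of the less downhill half. Over 87 classes computed alike the classes' saddle points lie at a median of 27% in the most downhill third of the classes, by their median reaction energies (-107.9 kcal/mol to -31.5 kcal/mol), of 39% in the middle third and of 51% in the third at the uphill end (-9.5 kcal/mol to +39.7 kcal/mol); this step's class, at -22.4 kcal/mol, stands in the middle third; for related steps textbooks know this direction, the more downhill the earlier the saddle point, as the Hammond postulate.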